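`C[Si](C)(C)[N:4]=[N+:3]=[N-:1].COC(=O)[CH:2]=[CH2:6]`

Student: If a paper quotes a barrier for this cycloaddition, how does that number depend on the level at which it was obtained?

Tutor: Begin with the ring in which the bonds change. At the saddle point the reacting atoms N4, N3, N1, C6 and C2 form a ring of five atoms, and the ester carbonyl group is s-trans to the reacting C2-C6 double bond. The whole step is `C[Si](C)(C)[N:4]=[N+:3]=[N-:1].COC(=O)[CH:2]=[CH2:6]>>COC(=O)[C@@H:2]1[N:4]([Si](C)(C)C)[N:3]=[N:1][CH2:6]1`. One partner is the silyl azide `C[Si](C)(C)[N:4]=[N+:3]=[N-:1]`, in which N4 carries the trimethylsilyl group, N3 is the central nitrogen with the formal positive charge, and N1 is the terminal nitrogen with the formal negative charge. The other partner is the acrylate `COC(=O)[CH:2]=[CH2:6]`, in which C2 carries the ester group and C6 is the methylene end.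

Two bonds form: N4-C2 is a new bond, and N1-C6 is a new bond as well. Within the alkene, C2-C6 drops to a single bond. Within the azide, N4-N3 drops to a single bond. The product `COC(=O)[C@@H:2]1[N:4]([Si](C)(C)C)[N:3]=[N:1][CH2:6]1` thus has the silyl-bearing nitrogen next to the ester-bearing carbon.

The saddle point and the minima on both sides were optimised at B3LYP-D3(BJ)/def2-SVP in the gas phase. Every other level is then a single point on those same structures. What does each of these other levels do to the barrier, and by how much? Before any energy appears, one convention: energies are given in electronic energy at B3LYP-D3(BJ)/def2-SVP in the gas phase, unless something else is named, and a barrier is counted from the separated molecules.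

Take the shifts in turn, beginning with the level whose name differs from the geometry's own only by the missing dispersion term. For this saddle point, in electronic energy in the gas phase, the change from B3LYP-D3(BJ)/def2-SVP to B3LYP/def2-SVP//B3LYP-D3(BJ)/def2-SVP raises the barrier, counted from the separated molecules, by 9.3 kcal/mol. Next comes a level with another functional and the same basis set, and there, in electronic energy in the gas phase, the change from B3LYP-D3(BJ)/def2-SVP to PBE0-D3(BJ)/def2-SVP//B3LYP-D3(BJ)/def2-SVP moves the barrier, counted from the separated molecules, by 0.4 kcal/mol, which counts as about the same. The remaining level differs in both parts of its name, and in electronic energy in the gas phase, the change from B3LYP-D3(BJ)/def2-SVP to ωB97M-V/def2-TZVP//B3LYP-D3(BJ)/def2-SVP raises the barrier, counted from the separated molecules, by 7.1 kcal/mol.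

Now the barriers themselves, in the same order of levels. At the geometry's own level the azide and the acrylate meet a barrier of 12.0 kcal/mol in electronic energy above the separated molecules at B3LYP-D3(BJ)/def2-SVP in the gas phase. The single point with the dispersion term left out yields a barrier of 21.3 kcal/mol in electronic energy above the separated molecules at B3LYP/def2-SVP//B3LYP-D3(BJ)/def2-SVP in the gas phase. For the third level the computed value is a barrier of 11.5 kcal/mol in electronic energy above the separated molecules at PBE0-D3(BJ)/def2-SVP//B3LYP-D3(BJ)/def2-SVP in the gas phase. The fourth level assigns to the same step a barrier of 19.1 kcal/mol in electronic energy above the separated molecules at ωB97M-V/def2-TZVP//B3LYP-D3(BJ)/def2-SVP in the gas phase.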